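The 4-acetylphenyl member: `CC(=O)c1ccc([C:3]2=[C:4](Cl)[C:5](=[O:7])[C:2](=[O:9])[O:1]2)cc1>>CC(=O)c1ccc([C:3]([C:4](Cl)=[C:5]=[O:7])=[O:1])cc1.[C-:2]#[O+:9]`

The cyclopropyl member: `Cl[C:4]1=[C:3](C2CC2)[O:1][C:2](=[O:9])[C:5]1=[O:7]>>[O+:9]#[C-:2].Cl[C:4]([C:3](C1CC1)=[O:1])=[C:5]=[O:7]`

As drawn, from left to right, either reaction is a loss of carbon monoxide from a furan-2,3-dione to an alpha-oxoketene.

Both the 4-acetylphenyl member and the cyclopropyl member start from the same five-membered ring, which runs O1, C2, C5, C4, C3 and back to O1. A chlorine sits on C4, C3 and C4 are joined by a double bond, and C2 and C5 are carbonyl carbons, bearing O9 and O7. O1 links C2 to C3. In both members two bonds break, O1-C2 and C2-C5, and no bond forms. These two breaks detach C2 and O9 from the ring, and C2-O9 rises to a triple bond. The ring opens to a chain: O1-C3 rises to a double bond, C4-C3 drops to a single bond and C5-C4 rises to a double bond. The one group that is changed stands on C3. In the 4-acetylphenyl member it is a benzene ring joined through one ring carbon, with an acetyl group on the ring carbon opposite. In the cyclopropyl member it is a three-membered carbon ring. C3 keeps all three of its neighbours, and it stands next to O1, one end of the breaking bond O1-C2. The bonds inside the changed group are drawn alike on both sides of each reaction. The products of each reaction are carbon monoxide, made of C2 and O9, and an open-chain ketene, in which C4, C5 and O7 form the ketene unit and C3 is a ketone carbon bearing the changed group.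

Either member's barrier starts from the reactant at its lowest located minimum; no lower barrier is named where the two lie within 1.0 kcal/mol; both media use one set of geometries, optimised in the gas phase; all barriers here are electronic energies from one level, B3LYP-D3(BJ)/def2-SVP. In the gas phase the barrier is 35.0 kcal/mol for the 4-acetylphenyl member and 30.9 kcal/mol for the cyclopropyl member; between the two lies a gap of 4.1 kcal/mol, the cyclopropyl member being the lower. In a conductor-like polarizable continuum model of toluene one finds a barrier of 36.5 kcal/mol for the 4-acetylphenyl member and of 33.1 kcal/mol for the cyclopropyl member; between the two lies a gap of 3.4 kcal/mol, the cyclopropyl member being the lower. Going from the gas phase to the conductor-like model of toluene, the barrier of the 4-acetylphenyl member moves by +1.5 kcal/mol, that of the cyclopropyl member by +2.2 kcal/mol: the gap (the cyclopropyl member's barrier less the 4-acetylphenyl member's) goes from -4.1 kcal/mol to -3.4 kcal/mol and so moves by 0.7 kcal/mol. Across 345 counted pairs of 238 reactions in this class, barriers move by 1.6 kcal/mol in the median, gaps by 0.2 kcal/mol, each taken without its sign; in eight of ten pairs the gap moves by 0.5 kcal/mol at most; among the 196 pairs with a called gap in the gas phase the order is the same in the conductor-like model of toluene for 185, the other way round for none and too close to call for 11; this pair is one of those counted. Should a further pair of this class come up, the gap in the conductor-like model of toluene is estimated as the gap in the gas phase, plus or minus 0.5 kcal/mol in eight cases of ten; a barrier by itself moves by 1.6 kcal/mol in the median, at least twice as far as a gap (0.2 kcal/mol); what is counted is what the change of medium does to a pair's gap, not the error of the continuum model. With 0.7 kcal/mol, the move of this pair's gap lies beyond the allowance of 0.5 kcal/mol; and the order stands: the lower barrier is the cyclopropyl member's in the gas phase and in the conductor-like model of toluene.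

How often such an estimate holds was counted on some computed cases of the class; for further cases it may hold less often.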